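Take the step `CCO/[C:6]([CH3:8])=[CH:7]/[C:9](C)=[O:2]>>CCO[C:6](=[CH2:8])/[CH:7]=[C:9](/C)[OH:2]`: H8-O2 has to be made and H8-C8 has to be broken. H8 leaves C8, the methyl carbon on C6, and lands on O2, the carbonyl oxygen on C9. C6 also bears the ethoxy group, and C9 bears a second methyl group. Along the chain between C8 and O2, the drawn bonds change as well: C8-C6 rises to a double bond, C7-C9 rises to a double bond, C6-C7 drops to a single bond and C9-O2 drops to a single bond.

As drawn, from left to right, this step is a [1,5] sigmatropic shift of hydrogen from a methyl group, cis to the carbonyl group, to the oxygen of an enone or enal, giving a dienol.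

The saddle point and the minima on both sides were optimised at B3LYP-D3(BJ)/def2-SVP, and every other level that comes up is a single point on those geometries. Two questions stay open. How high is the barrier at the geometry's own level, and how far does that number differ from level to level?

Unless something else is named, an energy here is an electronic energy at B3LYP-D3(BJ)/def2-SVP in the gas phase and a barrier is counted from the reactant at its lowest located minimum. For the passage of H8 from carbon to oxygen, the calculation finds a barrier of 28.0 kcal/mol above the reactant at its lowest located minimum, in electronic energy at B3LYP-D3(BJ)/def2-SVP in the gas phase. The step carries a 9.3 kcal/mol reaction energy between the reactant and the product, each at its lowest located minimum, in electronic energy at B3LYP-D3(BJ)/def2-SVP in the gas phase.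

The first single point to ask about is B3LYP/6-31G(d). What barrier stands there? This step has a barrier of 32.5 kcal/mol above the reactant at its lowest located minimum, in electronic energy at B3LYP/6-31G(d)//B3LYP-D3(BJ)/def2-SVP in the gas phase. The same structures yield a 14.4 kcal/mol reaction energy between the reactant and the product, each at its lowest located minimum, in electronic energy at B3LYP/6-31G(d)//B3LYP-D3(BJ)/def2-SVP in the gas phase. Going from B3LYP-D3(BJ)/def2-SVP to B3LYP/6-31G(d)//B3LYP-D3(BJ)/def2-SVP, in electronic energy in the gas phase, raises the barrier, counted from the reactant at its lowest located minimum, by 4.5 kcal/mol.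

Then come two levels that share one functional and differ in basis set: PBE0-D3(BJ)/def2-SVP and PBE0-D3(BJ)/def2-TZVP. What does each give? The first of the pair shows a barrier of 26.4 kcal/mol above the reactant at its lowest located minimum, in electronic energy at PBE0-D3(BJ)/def2-SVP//B3LYP-D3(BJ)/def2-SVP in the gas phase. Its figure for the whole step is an 8.9 kcal/mol reaction energy between the reactant and the product, each at its lowest located minimum, in electronic energy at PBE0-D3(BJ)/def2-SVP//B3LYP-D3(BJ)/def2-SVP in the gas phase. Going from B3LYP-D3(BJ)/def2-SVP to PBE0-D3(BJ)/def2-SVP//B3LYP-D3(BJ)/def2-SVP, in electronic energy in the gas phase, lowers the barrier, counted from the reactant at its lowest located minimum, by 1.6 kcal/mol. The second of the pair shows a barrier of 26.9 kcal/mol above the reactant at its lowest located minimum, in electronic energy at PBE0-D3(BJ)/def2-TZVP//B3LYP-D3(BJ)/def2-SVP in the gas phase. For the whole step it has a 9.2 kcal/mol reaction energy between the reactant and the product, each at its lowest located minimum, in electronic energy at PBE0-D3(BJ)/def2-TZVP//B3LYP-D3(BJ)/def2-SVP in the gas phase. Going from B3LYP-D3(BJ)/def2-SVP to PBE0-D3(BJ)/def2-TZVP//B3LYP-D3(BJ)/def2-SVP, in electronic energy in the gas phase, lowers the barrier, counted from the reactant at its lowest located minimum, by 1.1 kcal/mol.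

Two levels remain, ωB97X-D/def2-SVP and ωB97M-V/def2-TZVP. What stands at each of them for the same saddle point? The former puts the step at a barrier of 29.9 kcal/mol above the reactant at its lowest located minimum, in electronic energy at ωB97X-D/def2-SVP//B3LYP-D3(BJ)/def2-SVP in the gas phase. Its figure for the whole step is a 10.2 kcal/mol reaction energy between the reactant and the product, each at its lowest located minimum, in electronic energy at ωB97X-D/def2-SVP//B3LYP-D3(BJ)/def2-SVP in the gas phase. Going from B3LYP-D3(BJ)/def2-SVP to ωB97X-D/def2-SVP//B3LYP-D3(BJ)/def2-SVP, in electronic energy in the gas phase, raises the barrier, counted from the reactant at its lowest located minimum, by 1.9 kcal/mol. The latter puts the step at a barrier of 30.7 kcal/mol above the reactant at its lowest located minimum, in electronic energy at ωB97M-V/def2-TZVP//B3LYP-D3(BJ)/def2-SVP in the gas phase. For the whole step it has a 10.1 kcal/mol reaction energy between the reactant and the product, each at its lowest located minimum, in electronic energy at ωB97M-V/def2-TZVP//B3LYP-D3(BJ)/def2-SVP in the gas phase. Going from B3LYP-D3(BJ)/def2-SVP to ωB97M-V/def2-TZVP//B3LYP-D3(BJ)/def2-SVP, in electronic energy in the gas phase, raises the barrier, counted from the reactant at its lowest located minimum, by 2.7 kcal/mol.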